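`CS[C:6](=[S:3])[O:2][C:9](C)(CC1CC1)[CH3:1]`

A: C6 carries a methylthio group, the doubly bonded S3 and O2. O2 sits on C9, which also bears a methyl group, a cyclopropylmethyl group and the methyl carbon C1, and C1 holds H1. The reaction as drawn is `CS[C:6](=[S:3])[O:2][C:9](C)(CC1CC1)[CH3:1]>>CS[C:6]([SH:3])=[O:2].C[C:9](CC1CC1)=[CH2:1]`.

B: As drawn, from left to right, this step is a Chugaev elimination.

A: The H1-S3 bond forms, H1-C1 breaks and C9-O2 breaks. C1-C9 rises to a double bond, O2-C6 rises to a double bond, and C6-S3 drops to a single bond. S3, C6, O2, C9, C1 and H1 make up a ring of six atoms at the transition state.

B: How high is that transition state? And which kind of energy, counted from where, do we call the barrier?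

A: Start with the bare electronic energy. The setting, unless another is named: electronic energy, ωB97M-V/def2-TZVP//B3LYP-D3(BJ)/def2-SVP, the gas phase, with a barrier measured from the reactant at its lowest located minimum. The calculation finds a 32.8 kcal/mol barrier above the reactant at its lowest located minimum, in electronic energy at ωB97M-V/def2-TZVP//B3LYP-D3(BJ)/def2-SVP in the gas phase.

B: And with zero-point energy included?

A: That count comes to a 29.1 kcal/mol barrier above the reactant at its lowest located minimum, in electronic energy with zero-point energy at ωB97M-V/def2-TZVP//B3LYP-D3(BJ)/def2-SVP in the gas phase.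

B: Enthalpy next?

A: The saddle point stands at a 29.2 kcal/mol barrier above the reactant at its lowest located minimum, in enthalpy at ωB97M-V/def2-TZVP//B3LYP-D3(BJ)/def2-SVP in the gas phase.

B: What about free energy, with harmonic low modes?

A: Here the step has a 28.6 kcal/mol barrier above the reactant at its lowest located minimum, in free energy (harmonic, 1 atm) at ωB97M-V/def2-TZVP//B3LYP-D3(BJ)/def2-SVP in the gas phase.

B: And with the low modes treated after Grimme?

A: That treatment yields a 28.8 kcal/mol barrier above the reactant at its lowest located minimum, in free energy (low modes after Grimme, 1 atm) at ωB97M-V/def2-TZVP//B3LYP-D3(BJ)/def2-SVP in the gas phase.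

B: Both of those refer to a gas pressure. What does a standard state do?

A: A standard state names the pressure or concentration at which each species is taken when its free energy is counted. On the concentration scale, the harmonic treatment yields a 28.6 kcal/mol barrier above the reactant at its lowest located minimum, in free energy (harmonic, 1 M) at ωB97M-V/def2-TZVP//B3LYP-D3(BJ)/def2-SVP in the gas phase. Grimme's treatment arrives at a 28.8 kcal/mol barrier above the reactant at its lowest located minimum, in free energy (low modes after Grimme, 1 M) at ωB97M-V/def2-TZVP//B3LYP-D3(BJ)/def2-SVP in the gas phase.

B: Every count so far starts from the reactant at its lowest located minimum. Is there a second starting point?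

A: Yes, the path itself offers one, with a 31.6 kcal/mol barrier above the minimum at the reactant end of the path, in electronic energy at ωB97M-V/def2-TZVP//B3LYP-D3(BJ)/def2-SVP in the gas phase.

B: Where does the step lead?

A: The path has a 6.1 kcal/mol reaction energy between the minima at the two ends of the path, in electronic energy at B3LYP-D3(BJ)/def2-SVP in the gas phase. The step has a 6.3 kcal/mol reaction energy between the minima at the two ends of the path, in electronic energy at ωB97M-V/def2-TZVP//B3LYP-D3(BJ)/def2-SVP in the gas phase.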